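The question: for the step `c1cc(nc2c(cnn21)/C=N/N(C)S(=O)(=O)[c:9]1[cH:3][c:1](ccc1)[N+](=O)[O-])Cl.F[C:7](F)F>>[C:7](F)(F)([C@@H:3]1[C:9](S(=O)(N(/N=C/c2cnn3c2nc(cc3)Cl)C)=O)=CC=C[C:1]1[N+](=O)[O-])F`, how high does the barrier lie, and how long is C3-C7 at the saddle?

The forecaster saw the structures, the bonds that change, the level and the medium, and it saw no number from the calculation. What happens here is an addition of a small carbon radical to a carbon of a six-membered aromatic ring. In the substrate, C3 is the ring carbon between C1, which bears the nitro group, and C9, which bears the sulfonyl group. As drawn, C3-C7 forms and no bond breaks. C1-C3 and C9-C3 each drop to a single bond. In the product, C3 carries the trifluoromethyl group and a hydrogen.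

The forecaster reasoned that a strong new carbon-carbon bond should repay the loss of the aromatic ring. It expected a clearly exothermic step, and it expected an early transition state with a long new bond. The forecaster thought the radical strongly electrophilic and pyramidal, which would leave it partly prepared for bonding. The forecaster reasoned that the two groups beside C3 should make the ring electron-poor and reduce the polar stabilization of the attack. It expected delocalization of the unpaired electron onto C1 and C9 to offset part of that penalty. The forecaster concluded that the barrier should lie a little above that of plain benzene.

The measure is gas-phase electronic energy, from the separated molecules. OrbMol v2 (a neural network potential) supplied both energies and geometries.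

The calculation assigns the step a 2.0 kcal/mol barrier. The blind guess of 5.0 kcal/mol for the barrier was 3.0 kcal/mol too high. Across the step there is a reaction energy of -21.3 kcal/mol, between the separate, relaxed molecules of the two sides. One initial conformer lies behind the barrier.

Now the geometry. The two ring bonds at C3 appear as C1-C3 at 1.38 Å at the start of the path and C9-C3 at 1.39 Å in the path's first minimum. Next come C1-C3 at 1.40 Å at the transition state and C9-C3 at 1.41 Å at the saddle. Then come C1-C3 at 1.49 Å at the product end of the path and C9-C3 at 1.50 Å in the path's last minimum.

The new bond appears in the optimised structure as C3-C7 at 1.57 Å at the product end. The length that the question asks for is C3-C7 at 2.22 Å in the transition structure. The guess of 2.27 Å for C3-C7 lay 0.05 Å too long. The potential was built to copy ωB97M-V/def2-TZVPD. To match DFT on similar steps, the energy of the separated reactants was raised by four tenths of a kcal/mol.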